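Look at `O=c1o[cH:3][cH:1][cH:9][cH:6]1.COC(=O)[C:7](CO)=[CH2:5]>>COC(=O)[C@@:7]1(CO)[C@H:3]2OC(=O)[C@H:6]([CH:9]=[CH:1]2)[CH2:5]1` and ask what sits on the reacting atoms. As drawn, from left to right, this step is a Diels-Alder reaction of a 2-pyrone with an alkene. On the pyrone ring, C3 carries a hydrogen and is bonded to the ring oxygen, while C6 carries a hydrogen and is bonded to the lactone carbonyl carbon. C1 and C9 lie between these two ends, each with one hydrogen.

What about the alkene? C5 is a methylene end with two hydrogens. C7 carries a methyl ester group and a hydroxymethyl group, and it has no hydrogen.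

Which atoms meet? C5 meets C6, and C6-C5 forms. C7 meets C3, and C3-C7 forms. What happens to the double bonds? Write the pyrone with localised double bonds: C1-C3 and C6-C9 are double and C9-C1 is single. C1-C3 drops to a single bond, C6-C9 drops to a single bond, and C5-C7 drops to a single bond as well. C9-C1 rises to a double bond.

What is new in the product? A carbon ring runs from C3 through C1, C9, C6, C5 and C7 back to C3, and the lactone oxygen and carbonyl carbon bridge C3 and C6. C7 now bears four carbons, C3 bears its hydrogen, the oxygen, C1 and C7, and C6 bears its hydrogen, the carbonyl carbon, C9 and C5.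

Barriers from the separated molecules, in electronic energy, in the gas phase, on geometries optimised at B3LYP-D3(BJ)/def2-SVP. Between B3LYP/def2-SVP and B3LYP-D3(BJ)/def2-SVP this step's barrier moves by -12.7 kcal/mol: from 21.5 kcal/mol to 8.8 kcal/mol. For that change the class's median is -12.4 kcal/mol over 180 steps computed alike; eight of ten lie between -13.5 kcal/mol and -11.0 kcal/mol; this step lies inside that span. The barrier at B3LYP-D3(BJ)/def2-SVP of a next step computed alike is estimated by its barrier at B3LYP/def2-SVP with the class's median added, give or take 1.4 kcal/mol: of the steps counted, eight of ten or more bear that out. Left as it stands, this step's 21.5 kcal/mol at B3LYP/def2-SVP lies 12.7 kcal/mol from its barrier at B3LYP-D3(BJ)/def2-SVP; adding the median gives 9.1 kcal/mol and leaves 0.3 kcal/mol: within the allowance. The 180 steps counted include this step.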